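What sits on the reacting atoms in `CS(=O)(=O)[N:1]=[N+:9]=[N-:7].CN(C)/[CH:4]=[CH:8]/C=O>>CN(C)[C@H:4]1[N:7]=[N:9][N:1](S(C)(=O)=O)[C@@H:8]1C=O`? N1 carries the methanesulfonyl group and is joined to N9, the central nitrogen with the positive formal charge, while N7 at the other end bears the negative one. On the alkene, C4 carries the dimethylamino group, C8 carries the aldehyde group, and a double bond joins the two carbons. Two bonds form, N1-C8 and N7-C4, and a ring of five atoms closes in the product. C8-C4 drops to a single bond, and N1-N9 drops to a single bond.

The step drawn here, read from left to right, is a 1,3-dipolar cycloaddition of an azide to an alkene.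

How high is the barrier, and is "the barrier" one number at all? What changes when the kind of energy changes, and what changes when the same structures are taken to another level? Before any figure can be trusted, a sceptic has to know what it is counted from and in what terms. A quoted barrier needs its terms named, and here unless something else is named, barriers are counted from the separated molecules and given in electronic energy, in the gas phase, at ωB97M-V/def2-TZVP//B3LYP-D3(BJ)/def2-SVP. On those terms the step faces a 26.3 kcal/mol barrier in electronic energy above the separated molecules at ωB97M-V/def2-TZVP//B3LYP-D3(BJ)/def2-SVP in the gas phase.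

Bare electronic energy leaves the vibrations out, so what has to be known next is what they contribute. Zero-point energy brings a 27.0 kcal/mol barrier in electronic energy with zero-point energy above the separated molecules at ωB97M-V/def2-TZVP//B3LYP-D3(BJ)/def2-SVP in the gas phase. Enthalpy, next in line, gives a 26.4 kcal/mol barrier in enthalpy above the separated molecules at ωB97M-V/def2-TZVP//B3LYP-D3(BJ)/def2-SVP in the gas phase. Free energy comes after that, and the harmonic treatment gives a 41.4 kcal/mol barrier in free energy (harmonic, 1 atm) above the separated molecules at ωB97M-V/def2-TZVP//B3LYP-D3(BJ)/def2-SVP in the gas phase.

Does that figure depend on how the soft vibrations are handled? The treatment of low modes after Grimme places each vibration's entropy between that of a harmonic oscillator and that of a free rotor, the closer to the rotor the softer the vibration, while zero-point energy and enthalpy stay harmonic. With that treatment the calculation arrives at a 41.6 kcal/mol barrier in free energy (low modes after Grimme, 1 atm) above the separated molecules at ωB97M-V/def2-TZVP//B3LYP-D3(BJ)/def2-SVP in the gas phase. The standard state is the remaining choice on this front. With the other standard state, the harmonic route gives a 39.5 kcal/mol barrier in free energy (harmonic, 1 M) above the separated molecules at ωB97M-V/def2-TZVP//B3LYP-D3(BJ)/def2-SVP in the gas phase, and the low-mode route gives a 39.7 kcal/mol barrier in free energy (low modes after Grimme, 1 M) above the separated molecules at ωB97M-V/def2-TZVP//B3LYP-D3(BJ)/def2-SVP in the gas phase.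

Everything so far rests on one level for the energies. What do other levels give on the same geometries? The barrier in electronic energy above the separated molecules in the gas phase, always with the saddle point and the minima on both sides as optimised at B3LYP-D3(BJ)/def2-SVP, comes to 18.0 kcal/mol at B3LYP-D3(BJ)/def2-SVP, 29.4 kcal/mol at M06-2X/def2-TZVP, 18.5 kcal/mol at PBE0-D3(BJ)/def2-SVP, 23.8 kcal/mol at ωB97X-D/6-311+G(d,p) and 26.3 kcal/mol at ωB97M-V/def2-TZVP.

Each of three levels can then be held against the one that produced the geometries. First in the row, set against B3LYP-D3(BJ)/def2-SVP, M06-2X/def2-TZVP//B3LYP-D3(BJ)/def2-SVP raises the barrier, counted from the separated molecules, by 11.4 kcal/mol; both barriers are in electronic energy in the gas phase. Next in the row, set against B3LYP-D3(BJ)/def2-SVP, PBE0-D3(BJ)/def2-SVP//B3LYP-D3(BJ)/def2-SVP moves the barrier, counted from the separated molecules, by 0.5 kcal/mol: the two values count as about the same; both barriers are in electronic energy in the gas phase. Third in the row, set against B3LYP-D3(BJ)/def2-SVP, ωB97X-D/6-311+G(d,p)//B3LYP-D3(BJ)/def2-SVP raises the barrier, counted from the separated molecules, by 5.8 kcal/mol; both barriers are in electronic energy in the gas phase.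

Where does the step lead? The path ends on a reaction energy that comes to 5.6 kcal/mol in electronic energy between the minima at the two ends of the path at B3LYP-D3(BJ)/def2-SVP in the gas phase. The same path carries a reaction energy that comes to -3.6 kcal/mol in electronic energy between the minima at the two ends of the path at ωB97M-V/def2-TZVP//B3LYP-D3(BJ)/def2-SVP in the gas phase.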